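Three nitrogen atoms in a row make up the reacting part of `C/[N:9]=[N+:8](\C)[N-:4]C(=O)CC#N`. N9 carries a methyl group and is drawn with a double bond to the central atom N8, which carries the second methyl group and the formal positive charge. N4, at the other end of the chain, carries the formal negative charge and a cyanoacetyl group: a carbonyl carbon sits directly next to this nitrogen, and a methylene group separates that carbonyl from the cyano group. The partner `[CH:7]#[CH:1]` bears nothing beyond one hydrogen on each of C7 and C1. The reaction as drawn is `C/[N:9]=[N+:8](\C)[N-:4]C(=O)CC#N.[CH:7]#[CH:1]>>C[N:9]1[N:8](C)[N:4](C(=O)CC#N)[CH:1]=[CH:7]1`. The step drawn here, read from left to right, is a 1,3-dipolar cycloaddition of an azimine to an alkyne. Two bonds form, N9-C7 and N4-C1. C7 ends up bonded to the nitrogen with the methyl group, C1 to the nitrogen with the cyanoacetyl group, and the chain and the two carbons close a ring of five atoms. N9-N8 drops to a single bond. C7-C1, drawn as a triple bond in `C#C`, is drawn as a double bond in the ring. Both formal charges are gone from the drawn product, and each of the three nitrogens keeps its substituent.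

Throughout, the level is B3LYP-D3(BJ)/def2-SVP in the gas phase and the energies are given in electronic energy, unless something else is named; a barrier is counted from the complex of the two partners. Here, by bond order is meant the Wiberg bond order in the IAO basis. How far apart are N9 and C7, and N4 and C1, on the climb? At 26% of the stretch of the path in which the bonds change the electronic energy at B3LYP-D3(BJ)/def2-SVP in the gas phase is 10.2 kcal/mol above the complex of the two partners, with N9-C7 at 2.29 Å (bond order 0.18), N4-C1 at 2.36 Å (0.15). Where does the transition state lie? The transition state lies at 42% of the stretch of the path in which the bonds change. Judged by how far the bond changes have come, the transition state is early. The path has a single stage. How high does the transition state stand? The calculation finds a 12.7 kcal/mol barrier in electronic energy above the complex of the two partners at B3LYP-D3(BJ)/def2-SVP in the gas phase. Beside it stands a 16.5 kcal/mol barrier in electronic energy above the complex of the two partners at ωB97M-V/def2-TZVP//B3LYP-D3(BJ)/def2-SVP in the gas phase. How far have N9-C7 and N4-C1 come beyond the transition state? At 77% of the stretch of the path in which the bonds change the electronic energy at B3LYP-D3(BJ)/def2-SVP in the gas phase is 11.0 kcal/mol below the complex of the two partners, with N9-C7 at 1.68 Å (bond order 0.88), N4-C1 at 1.79 Å (0.75). At 77% of that stretch the path is not yet at its end: the energy there lies 41.4 kcal/mol above the minimum at the product end of the path. The whole step has a reaction energy in electronic energy between the minima at the two ends of the path at B3LYP-D3(BJ)/def2-SVP in the gas phase that comes to -52.4 kcal/mol.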